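Let us start from the bonds in `C1C[C:4]([CH:2]=[CH2:7])=[CH:6]C1.NC(=O)[CH:1]=[CH2:3]>>NC(=O)[C@H:1]1[C@H:6]2CCC[C:4]2=[CH:2][CH2:7][CH2:3]1`: C7-C3 and C6-C1 have to be made. What else changes in the drawing? C3-C1 drops to a single bond. C7-C2 drops to a single bond, C4-C6 drops to a single bond, and C2-C4 rises to a double bond. The carbamoyl group stays on C1, and the atoms C1, C3, C7, C2, C4 and C6 end up in one new six-membered ring, fused to the five-membered ring of `C=CC1=CCCC1`. The step drawn here, read from left to right, is a Diels-Alder reaction. The saddle point we are talking about is endo, with the carbamoyl group as the reference group, and has that group's carbonyl s-cis to the C3-C1 double bond.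

Now, how high is the barrier? And which barrier do you mean, when one saddle point can be quoted as several numbers, all of them correct? What happens to the number when you change the kind of energy? What happens when you change the level of theory, and what when you change the medium?

We need a home base. Unless the sentence names something else, read every energy as electronic energy at ωB97M-V/def2-TZVP on geometries from B3LYP-D3(BJ)/def2-SVP in the gas phase and every barrier as measured from the separated molecules. On that footing the saddle point stands at a barrier of 15.8 kcal/mol at ωB97M-V/def2-TZVP//B3LYP-D3(BJ)/def2-SVP in the gas phase, in electronic energy, above the separated molecules.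

Let us walk through the kinds of energy, one at a time. What does zero-point energy do? You arrive at a barrier of 17.8 kcal/mol at ωB97M-V/def2-TZVP//B3LYP-D3(BJ)/def2-SVP in the gas phase, in electronic energy with zero-point energy, above the separated molecules. Go on to enthalpy and you reach a barrier of 16.8 kcal/mol at ωB97M-V/def2-TZVP//B3LYP-D3(BJ)/def2-SVP in the gas phase, in enthalpy, above the separated molecules. Free energy is the next stop, and there you meet a barrier of 31.7 kcal/mol at ωB97M-V/def2-TZVP//B3LYP-D3(BJ)/def2-SVP in the gas phase, in free energy (harmonic, 1 atm), above the separated molecules.

What about the low modes? The treatment after Grimme gives each vibration an entropy between that of a harmonic oscillator and that of a free rotor, the softer the vibration the closer to the rotor, while zero-point energy and enthalpy stay harmonic. With that treatment you meet a barrier of 32.0 kcal/mol at ωB97M-V/def2-TZVP//B3LYP-D3(BJ)/def2-SVP in the gas phase, in free energy (low modes after Grimme, 1 atm), above the separated molecules.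

And the standard state? Switch it, and the harmonic treatment gives a barrier of 29.8 kcal/mol at ωB97M-V/def2-TZVP//B3LYP-D3(BJ)/def2-SVP in the gas phase, in free energy (harmonic, 1 M), above the separated molecules. The treatment of the low modes then gives a barrier of 30.1 kcal/mol at ωB97M-V/def2-TZVP//B3LYP-D3(BJ)/def2-SVP in the gas phase, in free energy (low modes after Grimme, 1 M), above the separated molecules.

Now keep the geometries as they are and change only the level. On the geometries optimised at B3LYP-D3(BJ)/def2-SVP, the saddle point's and those of the minima on both sides, the barrier in electronic energy above the separated molecules in the gas phase comes to 8.1 kcal/mol at B3LYP-D3(BJ)/def2-SVP, 19.6 kcal/mol at B3LYP/6-31G(d), 8.2 kcal/mol at B3LYP-D3(BJ)/6-31G(d), 16.3 kcal/mol at ωB97X-D/def2-TZVP and 15.8 kcal/mol at ωB97M-V/def2-TZVP. How does each level stand against the one that produced the geometries? Take the version without the dispersion term: set against B3LYP-D3(BJ)/def2-SVP, B3LYP/6-31G(d)//B3LYP-D3(BJ)/def2-SVP raises the barrier, counted from the separated molecules, by 11.5 kcal/mol; both barriers are in electronic energy in the gas phase. Then the version with it: set against B3LYP-D3(BJ)/def2-SVP, B3LYP-D3(BJ)/6-31G(d)//B3LYP-D3(BJ)/def2-SVP moves the barrier, counted from the separated molecules, by 0.1 kcal/mol: the two values count as about the same; both barriers are in electronic energy in the gas phase. And for the remaining functional, set against B3LYP-D3(BJ)/def2-SVP, ωB97X-D/def2-TZVP//B3LYP-D3(BJ)/def2-SVP raises the barrier, counted from the separated molecules, by 8.2 kcal/mol; both barriers are in electronic energy in the gas phase.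

What about the medium? Begin with acetonitrile. At B3LYP-D3(BJ)/def2-SVP, in electronic energy, a conductor-like polarizable continuum model of acetonitrile in place of the gas phase raises the barrier, counted from the separated molecules, by 1.6 kcal/mol. With the other model, at B3LYP-D3(BJ)/def2-SVP, in electronic energy, the SMD (solvation model based on density) continuum model of acetonitrile in place of the gas phase raises the barrier, counted from the separated molecules, by 1.6 kcal/mol. Now toluene. At B3LYP-D3(BJ)/def2-SVP, in electronic energy, a conductor-like polarizable continuum model of toluene in place of the gas phase moves the barrier, counted from the separated molecules, by 0.9 kcal/mol: the two values count as about the same. With the other model, at B3LYP-D3(BJ)/def2-SVP, in electronic energy, the SMD (solvation model based on density) continuum model of toluene in place of the gas phase raises the barrier, counted from the separated molecules, by 1.3 kcal/mol.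

Where does the step lead? The step has a reaction energy of -34.8 kcal/mol at B3LYP-D3(BJ)/def2-SVP in the gas phase, in electronic energy, between the minima at the two ends of the path. It also has a reaction energy of -37.2 kcal/mol at ωB97M-V/def2-TZVP//B3LYP-D3(BJ)/def2-SVP in the gas phase, in electronic energy, between the minima at the two ends of the path.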